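`O=[CH:3][CH2:9][CH2:8]C1CC1`

A: Look first at the groups. C3 is the aldehyde carbon: it carries the oxygen and is joined to the methylene C9. C9 is joined to C8, and C8 bears the cyclopropyl ring and the hydrogen H8. The step as drawn is `O=[CH:3][CH2:9][CH2:8]C1CC1>>C1CC1[CH:8]=[CH2:9].O=[CH2:3]`.

B: Which bonds does that ask for?

A: C3-H8 forms, C8-H8 breaks and C3-C9 breaks. C9-C8 rises to a double bond. The cyclopropyl ring has three carbons and stands on both sides of the arrow. So one molecule gives two: an alkene carrying the ring, and formaldehyde.

B: And the shape of the transition state?

A: The reacting atoms C3, H8, C8 and C9 form a ring of four atoms.

B: Then what would one expect from the structures alone, with no calculation in hand?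

A: The forecaster reasoned that H8 would have to pass close to C9 on its way across. It thought the orbital overlap at the migrating hydrogen would be poor. It concluded that the four-centre geometry should set the height of the barrier.

B: Would the ring on C8 and the oxygen on C3 matter?

A: The forecaster expected the ring to ease the loosening of C8-H8 somewhat. It thought the oxygen would make C3 a reasonable acceptor for the hydrogen. It judged that neither effect would remove the cost of the four-centre geometry.

B: Which bond was supposed to give way first?

A: The forecaster expected C3-C9 to go first. It reasoned that this cleavage would leave an acyl-like centre at C3 ready to take the hydrogen. It thought that moving the hydrogen with C3-C9 still intact would leave a poorly stabilised arrangement.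

B: And where along the path would the top lie?

A: The forecaster judged the step endothermic and expected a late transition state that should resemble the separating fragments. It pictured a single stage with no intermediate.

B: Then let us walk the path. What is there to look at on the climb?

A: Three bonds carry the account: the two around H8, and the one between C3 and C9. Unless something else is named, an energy here is an electronic energy at B3LYP-D3(BJ)/def2-SVP in the gas phase, and a barrier is counted from the minimum at the reactant end of the path. Bond orders are Wiberg bond orders in the IAO basis. Watch H8 with its two carbons, and C3-C9 beside them: 25% into the stretch of the path in which the bonds change, the electronic energy at B3LYP-D3(BJ)/def2-SVP in the gas phase stands at 53.6 kcal/mol above the minimum at the reactant end of the path; C3-H8 is 1.50 Å long (bond order 0.24), C8-H8 is 1.33 Å long (0.66), C3-C9 is 1.63 Å long (0.88).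

B: Where does the top come?

A: The transition state comes at 44% of the stretch of the path in which the bonds change. The climb to it comes out as a 73.9 kcal/mol barrier in electronic energy above the minimum at the reactant end of the path at B3LYP-D3(BJ)/def2-SVP in the gas phase. Beside it stands a 76.5 kcal/mol barrier in electronic energy above the minimum at the reactant end of the path at ωB97M-V/def2-TZVP//B3LYP-D3(BJ)/def2-SVP in the gas phase.

B: And the forecast figure for that height?

A: The blind forecast of 72.0 kcal/mol for the barrier in electronic energy above the minimum at the reactant end of the path at B3LYP-D3(BJ)/def2-SVP in the gas phase lies 1.9 kcal/mol under the calculated value and counts as a hit.

B: What of the position of the saddle point, judged by the bonds?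

A: The blind forecast that the transition state would be late holds: judged by how far the bond changes have come, the transition state is late.

B: Do the bonds move in concert or in turn?

A: Set them on one scale: C3-H8 is half changed at 35% of the stretch of the path in which the bonds change, C8-H8 is half changed at 32% of that stretch, and C3-C9 is half changed at 57% of that stretch. The blind forecast that C3-C9 would change before C8-H8 along the path does not hold: along the path C8-H8 changes before C3-C9. At the transition state, C3-C9 is less advanced than C8-H8.

B: How many stages does that make?

A: The blind forecast that the path would run in one stage holds: along the path the bonds change in one stage.

B: What stands on the far side of the saddle point?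

A: C3-C9 is the bond to watch there: 77% into the stretch of the path in which the bonds change, the electronic energy at B3LYP-D3(BJ)/def2-SVP in the gas phase stands at 54.6 kcal/mol above the minimum at the reactant end of the path; C3-H8 is 1.12 Å long (bond order 0.88), C8-H8 is 2.11 Å long (0.01), C3-C9 is 2.00 Å long (0.28). At 77% of that stretch the path is not yet at its end: the energy there lies 26.1 kcal/mol above the minimum at the product end of the path. The calculation gives a reaction energy of 28.5 kcal/mol in electronic energy between the minima at the two ends of the path at B3LYP-D3(BJ)/def2-SVP in the gas phase.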